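A: Read the labels on `c1cccn1-c1c(cccc1)[CH:1]=[O:8].[C:3]1N(N=C2CCCN12)c1c(cc(C)cc1C)C.CO>>c1c(C)cc(c(-[n+]2nc3n([c:3]2[C@@H:1](c2c(-n4cccc4)cccc2)[O-:8])CCC3)c1C)C.CO`: C1-C3 forms, and O8-C1 turns into a single bond.

B: Which atoms are these?

A: C1 is the aldehyde carbon of the substrate, which bears a benzene ring. The ortho position of that ring carries a pyrrole ring, joined through its nitrogen. C3 is the carbon of the mesityltriazolylidene that lies between two ring nitrogens: one bears the mesityl group, and the other is shared with a second ring.

B: What does the product look like as drawn?

A: O8 carries a formal negative charge, and a nitrogen in the ring of C3 carries a formal positive one. C1 holds four different groups there: hydrogen, O8, the benzene ring and the ring of C3.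

B: And the methanol?

A: It stands on both sides of the arrow, with no atom labelled.

A: In kind, the step is an addition of an N-heterocyclic carbene to an aldehyde, with methanol beside the oxygen.

B: Then the open questions. How close do C1 and C3 come at the saddle point?

A: The optimised structure has C1-C3 of length 2.08 Å at the saddle. The product shows C1-C3 measuring 1.53 Å in the path's last minimum.

B: How much bonding does that distance carry, and how much of the carbonyl double bond remains?

A: Here bond orders are Wiberg values, taken from GFN2-xTB. For the new bond and the carbonyl, the calculation finds a C1-C3 bond order of 0.37 at the saddle point and an O8-C1 bond order of 1.56.

B: How high is the climb to that saddle point?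

A: For the energies, the measure is gas-phase free energy (low modes treated after Grimme, 298 K, 1 atm), from the reactant-side minimum; in that minimum the molecules form one complex. Both geometries and energies were computed with the neural network potential OrbMol v2. The potential approximates ωB97M-V with def2-TZVPD. Each electronic energy carries a correction from a small network trained on related steps at the potential's target DFT level. The step has a 4.8 kcal/mol barrier. The barrier starts from a single arrangement and conformer of the partners, and a lower one may exist.

B: And the balance of the whole step?

A: The step comes out with a -4.6 kcal/mol reaction energy between the two end minima, where the products remain together as one complex. The drawing leaves out a hydrogen bond from a hydroxyl hydrogen of the methanol to O8, present at all three points. Thermal terms come from the uncorrected potential.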